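Which bonds change in `C[N+:2]([B-:6](F)(F)[CH2:9][C:5](C(F)(F)F)=[CH2:3])=[CH2:1]>>C[N:2]([B:6](F)F)[CH2:1][CH2:3][C:5](C(F)(F)F)=[CH2:9]`, and what barrier does the step carry?

The bond to be made is C3-C1, and the bond to be broken is C9-B6. The step drawn here, read from left to right, is a transfer of the allyl group from boron to the imine carbon within the adduct of an allylborane with an imine, over a ring of six, giving an aminoborane.

In the reactant, N2 carries a methyl group, a formal positive charge and a double bond to the methylene carbon C1. N2 is also bound to B6, which carries a formal negative charge and two fluorine atoms. B6 is further bound to the methylene carbon C9, and C9 is bound to C5. C5 carries the trifluoromethyl group and a double bond to the methylene end C3. Between the two drawings, N2-C1 drops to a single bond, C3-C5 drops to a single bond and C5-C9 rises to a double bond. In the product, C1 and C3 are adjacent methylene carbons in the chain from N2 to C5, and C9 is the methylene end of the double bond on C5. B6 is bound to three atoms, N2 and the two fluorine atoms, and neither N2 nor B6 carries a formal charge.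

Barriers are told in electronic energy, at B3LYP-D3(BJ)/def2-SVP; the geometries are those optimised in the gas phase, and a solvent model enters by single-point energies on them; the zero of every barrier is the reactant at its lowest located minimum. This step's barrier is 16.3 kcal/mol in the gas phase and 18.0 kcal/mol in a conductor-like polarizable continuum model of toluene: a change of +1.7 kcal/mol. With 81 steps of this class counted, a median shift of +1.2 kcal/mol is found, and a span of +0.5 kcal/mol to +1.8 kcal/mol for eight of ten; this step is one of the counted; it lies within that span. Where a further step of this class comes in, add 1.2 kcal/mol to the value in the gas phase, and the result estimates that step's barrier in the conductor-like model of toluene, in most cases within 0.7 kcal/mol, the span's greatest distance from the median; such a margin leaves the continuum model's own error aside; more than half of the median shift is margin here (0.7 kcal/mol of 1.2 kcal/mol): the direction carries to a further step, the size much less so. With this step's own numbers the rule reads 16.3 kcal/mol plus 1.2 kcal/mol, or 17.5 kcal/mol, while the conductor-like model of toluene gives 18.0 kcal/mol, a distance of 0.5 kcal/mol, inside the margin; the barrier in the gas phase, left as it is, lies 1.7 kcal/mol from the value computed in the conductor-like model of toluene.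

How often such an estimate holds was counted on some computed cases of the class; for further cases it may hold less often.

The path computed for this step runs through the boat saddle point, though the chair is lower in energy.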